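Here is the step as drawn: `c1ccc(cc1)-n1nc2c(cc([c:8]([nH:1]2)=[O:2])-c2c(cccc2Cl)Cl)c1N.[OH2:6]>>c12c(cc(-c3c(Cl)cccc3Cl)[c:8]([n:1]2)[OH:2])c(N)n(-c2ccccc2)n1.[OH2:6]`. On seeing these structures, the forecaster thought that N1, C8, O2, H6, O6 and H1 would form one closed ring. It reasoned that both protons should move in one concerted step. It expected the water to make the shift easier than a direct one between N1 and O2. The forecaster also thought that the ring would gain in the product form. Loss of zero-point energy in the moving protons should bring the barrier down somewhat. The forecaster assumed that the entropy term should be small, because the partners would be bound to each other before reaction. The forecaster expected the dichlorophenyl group beside C8 to disturb the water only slightly. The amino group should make O2 and N1 slightly more basic, with little net effect on the barrier.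

For the geometry, the forecaster pictured both protons in flight within a compact ring. It reasoned that the carbonyl oxygen would be a good acceptor and that transfer between the oxygens would be easy. It therefore expected H6 to sit fairly close to O2. H1 should be shared between N1 and O6, with its bond to O6 somewhat longer.

Now the drawing itself. A six-membered ring is fused to a five-membered ring with two adjacent nitrogens. One of those nitrogens bears a phenyl group, and the carbon beside it bears an amino group. The six-membered ring bears a dichlorophenyl group with a chlorine on each side of its point of attachment. That group stands on the carbon next to C8. On the left N1 bears H1, and C8 bears O2 as a carbonyl oxygen. On the right O2 bears the former H6, N1 bears no hydrogen, and the water has the former H1 on O6.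

In kind, the step is a proton shift from a nitrogen to the oxygen of the carbonyl group beside it, with water carrying the proton. Both geometries and energies were produced by OrbMol v2, which is a neural network potential. The potential was built to copy ωB97M-V/def2-TZVPD. The electronic energies were corrected by a small network taught on similar steps at the potential's target DFT level. Counting starts at the complex of the two partners, with gas-phase free energy (low modes treated after Grimme, at 298 K and 1 atm).

How high is the step? The computation returns a barrier that comes to 15.8 kcal/mol. The blind forecast of 14.0 kcal/mol for the barrier turned out 1.8 kcal/mol too low. For the step as a whole there stands a 5.5 kcal/mol reaction energy between the path's two minima, the products lying together as one complex. A single arrangement and conformer of the partners was followed, and a lower one may exist.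

The Wiberg bond orders come from GFN2-xTB. Take the bonds that break: the computed structures have N1-H1 of length 1.02 Å at the reactant end and H6-O6 at 0.98 Å in the path's first minimum. Next to these stand N1-H1 at 1.26 Å at the transition state and H6-O6 at 1.23 Å in the transition state. The same bonds come with an N1-H1 bond order of 0.44 and an H6-O6 bond order of 0.42. The bonds that form carry an O2-H6 bond order of 0.42 and an H1-O6 bond order of 0.43. Around C8 the calculation returns a C8-N1 bond order of 1.35 and a C8-O2 bond order of 1.34.

The bond at O2 comes next, with O2-H6 measuring 0.99 Å at the product end of the path and O2-H6 at 1.20 Å at the saddle. The forecast of 1.17 Å for O2-H6 proved 0.03 Å too short. For the bond between H1 and O6, the computed structures show H1-O6 measuring 0.98 Å in the path's last minimum and H1-O6 at 1.24 Å at the saddle point. On that length, the forecast of 1.23 Å for H1-O6 ended up 0.01 Å too short. The correction enters the electronic energy only, and the thermal terms are the potential's own.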